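Notes to self on the methane-loss step between `CC(C)=N` and `[H]/N=C\N`. The forecaster could see the drawn structures, the list of bonds that change, and the setting of the calculation. It could not see a single length, bond order, charge or energy. Whole reaction with labels, to have it at hand: `C[C:2](=N)[CH3:3].[H]/[N:4]=[CH:7]\N>>[H]/N=[C:2](\C)[NH:4][C-:7]=[NH2+].[CH4:3]`.

What the drawings say. On the reactant side C2 is the imine carbon of the first molecule and carries the methyl carbon C3. In the second molecule N4 is doubly bonded to C7, and C7 carries H7 and an amino group. On the product side C2-N4 forms and C3-C2 breaks, so C2 has exchanged a methyl group for a nitrogen. C7-H7 breaks and C3-H7 forms, so the methyl group leaves as methane, `[CH4:3]`. The other product is `[H]/N=[C:2](\C)[NH:4][C-:7]=[NH2+]`, drawn with a formal negative charge on C7 and a formal positive charge on the neighbouring nitrogen. The reacting atoms C2, C3, H7, C7 and N4 close a ring of five at the transition state.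

Now the forecast, in short. The forecaster reasoned that a methyl carbon is a very poor leaving group and that its bond to an imine carbon is strong. It thought that the hydrogen on C7 is neither acidic nor hydridic in any useful sense. The forecaster judged that a charge-separated product without any medium around it should make the step strongly uphill. From that it inferred that the transition state should resemble the product, and it guessed a late one. On the geometry, the forecaster expected C3-C2 to be clearly broken but within bonding influence, and it expected C7-H7 to be stretched well past a normal bond of its kind. On the barrier, the forecaster argued that two strong bonds are given up for two new ones and a charge-separated product, so the climb should exceed that of ordinary addition or pericyclic steps.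

Then the calculation.

The RGD1 data set gives the saddle point and the energies: electronic energies at B3LYP-D3/TZVP in the gas phase, each side as the set optimised it, each molecule on its own. Ours, on the set's geometries, are the bond orders (Wiberg, IAO basis) and the IAO charges, at B3LYP-D3(BJ)/def2-SVP. The set assigned the saddle point to this reaction with a trained classifier, and it reports no path followed from it at a DFT level.

Geometry comes before anything else. The saddle point shows C3-H7 at 1.77 Å and C2-N4 at 1.49 Å and C7-H7 at 1.16 Å and C3-C2 at 2.52 Å at the transition state. Next question for me: how do the bond orders split over the ring? For the two forming bonds, the bond order of C2-N4 at the transition state, 0.88, is larger than that of C3-H7, 0.19. For the two breaking bonds, the bond order of C7-H7 at the transition state, 0.72, is larger than that of C3-C2, 0.24. The bond inside the formamidine unit also takes part, and the calculation gives a bond order of 1.51 for C7-N4 at the transition state.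

How far has each bond come? On the heavy-atom pair: C2-N4 has made 83% of its change in bond order, and C3-C2 has made 76% of its change in bond order. On the two bonds to H7: C3-H7 has made 19% of its change in bond order, and C7-H7 has made 21% of its change in bond order. Set side by side, C2-N4 is further along than C3-H7 at the transition state, and C3-C2 is further along than C7-H7 at the transition state. Over the whole set, the four forming and breaking bonds have made 50% of their change in bond order on average at the transition state.

Charges, worth keeping for the methyl group in particular. The calculation gives C3 with a charge of -0.77 e and H7 with a charge of 0.20 e. Around the new bond it gives C2 with a charge of 0.26 e and N4 with a charge of -0.23 e.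

Energies. The calculation gives a barrier above the separate reactants that comes to 74.3 kcal/mol. For the two sides against each other it gives a reaction energy of 13.4 kcal/mol. For the back reaction it gives a reverse barrier of 60.9 kcal/mol above the separate products.

Verdicts, item by item. On the position of the transition state: the blind forecast that the transition state would be late does not hold: the saddle point is central. On the carbon-carbon distance: the blind forecast of 2.15 Å for C3-C2 at the transition state is 0.37 Å shorter than the calculated value. On the bond from C7 to the hydrogen: the forecast of 1.40 Å for C7-H7 is 0.24 Å longer than the calculated value. On the height: the blind forecast of 70.0 kcal/mol for the barrier lies 4.3 kcal/mol under the calculated value.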